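Student: How high is the barrier for turning `Cc1c[nH]c(=O)cn1` into its bicyclic isomer `CC1=NC2NC1C2=O`, and what does the transition state look like?

Let us begin with what the forecaster could see. It had the two drawn structures, the list of bonds that change, and the method and medium to be used. It had no energy, no length and no bond order from the calculation. With labels on the reacting atoms the step is `C[c:6]1[n:7][cH:3][c:1](=[O:8])[nH:2][cH:4]1>>C[C:6]1=[N:7][CH:3]2[C:1](=[O:8])[CH:4]1[NH:2]2`.

Anyone can read the following off the drawings. The reactant is a six-membered ring with a carbonyl group at C1, an N-H group at N2 and a methyl group on C6. N2 is bonded to C1 on one side and to C4 on the other. In the step N2-C1 breaks, N2-C3 forms and C1-C4 forms. The product therefore holds a four-membered ring of C1, C3, N2 and C4, joined to a five-membered ring that carries the double bond between C6 and N7.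

Now the forecast. The forecaster reasoned that the cyclic delocalisation of the ring would be given up. It reasoned that the support of the nitrogen lone pair for the carbonyl group would go as well once N2 left C1. In the forecaster's view the product would offer only ordinary single bonds in a cramped cage and one isolated imine in return. The forecaster expected the methyl group to be a spectator. It thought that N2 would attack C3 reluctantly, since C3 was mistakenly thought to have no group that helps it, though C3 is in fact an electrophilic imine-type carbon next to the carbonyl group. The forecaster argued that the breaking of the amide linkage should be far along before the new bonds could pay anything back. It therefore expected a late transition state, with N2-C1 strongly stretched and N2-C3 expected to be already quite short. For the barrier the forecaster expected an enormous value, since all these losses would have to be paid at once.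

Then the calculation, starting with geometry. At the saddle point the reacting atoms form a ring of six atoms. For the bond that is being made to nitrogen, the optimised structure has an N2-C3 distance of 1.58 Å at the transition state, beside an N2-C3 distance of 1.48 Å at the product end of the path. On this bond, the blind forecast of 1.74 Å for N2-C3 at the transition state is 0.16 Å longer than the calculated value. The amide linkage starts from an N2-C1 distance of 1.40 Å at the reactant end of the path, and the saddle point shows an N2-C1 distance of 1.53 Å at the transition state. The forecast of 1.98 Å for N2-C1 is 0.45 Å longer than the calculated value. The third bond stands at a C1-C4 distance of 2.07 Å.

How far has each bond come? A word on the measures: charges are IAO charges and bond orders are Wiberg bond orders in the IAO basis, at B3LYP-D3(BJ)/def2-SVP. By these measures N2-C3 has made 77% of its change in bond order at the transition state, while N2-C1 has made 37% of its change in bond order. For the carbon-carbon closure, C1-C4 has made 37% of its change in bond order. Over the set, on average the three forming and breaking bonds stand at 50% of their change in bond order. As for where the saddle point lies on the path, the blind forecast that the transition state would be late does not hold: the transition state is central.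

Now your first question needs an energy, and a convention for it: what follows is electronic energy at ωB97M-V/def2-TZVP on geometries from B3LYP-D3(BJ)/def2-SVP in the gas phase wherever nothing else is named, with each barrier counted from the minimum at the reactant end of the path. Two other functionals on the same structures come before the reference value. One yields a barrier in electronic energy above the minimum at the reactant end of the path at B3LYP-D3(BJ)/def2-SVP in the gas phase that comes to 90.3 kcal/mol. Another yields a barrier in electronic energy above the minimum at the reactant end of the path at M06-2X/def2-TZVP//B3LYP-D3(BJ)/def2-SVP in the gas phase that comes to 85.4 kcal/mol. The reference calculation arrives at a barrier in electronic energy above the minimum at the reactant end of the path at ωB97M-V/def2-TZVP//B3LYP-D3(BJ)/def2-SVP in the gas phase that comes to 84.6 kcal/mol. Regarding the height of this climb, the blind forecast of 88.0 kcal/mol for the barrier in electronic energy above the minimum at the reactant end of the path at ωB97M-V/def2-TZVP//B3LYP-D3(BJ)/def2-SVP in the gas phase lies 3.4 kcal/mol over the calculated value.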